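The bromo member: `O=[C:2]=[CH:8]Br.C1COC([CH:1]=[O:3])O1>>O=[C:2]1[C@H:8](Br)[C@H:1](C2OCCO2)[O:3]1`. The chloro member: `O=[C:2]=[CH:8]Cl.C1COC([CH:1]=[O:3])O1>>O=[C:2]1[C@H:8](Cl)[C@H:1](C2OCCO2)[O:3]1`.

The two reactions drawn here belong to one class: read from left to right, each is a [2+2] cycloaddition of a ketene with a carbonyl compound to a beta-lactone.

One swap separates the two drawings: the bromo member has bromine on C8 of the ketene, and the chloro member has chlorine on that same carbon. Everything else is drawn alike in both, so one description will do. In the ketene, C2 is the middle carbon, double-bonded to the ketene oxygen and to C8. C8 carries one hydrogen and the halogen. The partner is an aldehyde: C1 is its carbonyl carbon, double-bonded to O3, and it holds one hydrogen and a carbon of a dioxolane ring. That ring has five members, two oxygens and three carbons, and the attached carbon sits between the two oxygens. Two bonds form: C8-C1 and C2-O3. C8-C2 drops to a single bond, and C1-O3 drops to a single bond; both stay in the product. Note for later: the halogen sits directly on C8, a reacting atom that gains the new bond to C1. Each product is a beta-lactone, a four-membered ring of three carbons and one oxygen. Its ring runs C2, C8, C1, O3 and back to C2, with the carbonyl oxygen on C2, the halogen on C8 and the dioxolane ring on C1.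

Both levels use one set of geometries, optimised at B3LYP-D3(BJ)/def2-SVP; gaps of 1.0 kcal/mol or less are left uncalled; the zero of both barriers is the separated molecules; electronic energy and the gas phase apply to every barrier here. At B3LYP/def2-SVP one finds a barrier of 19.4 kcal/mol for the bromo member and of 16.6 kcal/mol for the chloro member; the gap is 2.8 kcal/mol, and the lower barrier is the chloro member's. The bromo member comes to a barrier of 11.6 kcal/mol at B3LYP-D3(BJ)/def2-SVP, the chloro member to one of 10.0 kcal/mol: the two lie 1.6 kcal/mol apart, and the chloro member has the lower barrier. From B3LYP/def2-SVP to B3LYP-D3(BJ)/def2-SVP the bromo member's barrier moves by -7.8 kcal/mol and the chloro member's by -6.6 kcal/mol; the gap between the two, counted as the chloro member's barrier less the bromo member's, changes from -2.8 kcal/mol to -1.6 kcal/mol, by 1.2 kcal/mol. Among 461 counted pairs that 357 reactions of the class form, a gap moves by 0.7 kcal/mol in the median where a barrier moves by 5.6 kcal/mol (sizes alone), and by 1.4 kcal/mol or less in eight pairs of ten; of the 356 pairs whose gap is called at B3LYP/def2-SVP, the order at B3LYP-D3(BJ)/def2-SVP is the same in 318, the reverse in 1 and too close to call in 37; this pair is among those counted. As for a further pair of this class, carry the gap over from B3LYP/def2-SVP to B3LYP-D3(BJ)/def2-SVP unchanged and allow 1.4 kcal/mol, which covers eight cases of ten; the barriers themselves move at least twice as far: 5.6 kcal/mol in the median against 0.7 kcal/mol; these numbers leave aside how near either level comes to the truth. This pair's own move of the gap, 1.2 kcal/mol, lies within the 1.4 kcal/mol that covers eight cases of ten; and the order stands: the lower barrier is the chloro member's at B3LYP/def2-SVP and at B3LYP-D3(BJ)/def2-SVP.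

How often such an estimate holds was counted on some computed cases of the class; for further cases it may hold less often.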